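How high is the barrier when a single methanol molecule is the only partner of this step? The reaction as drawn is `c1(-c2c(n(cc(-c3c([nH:8][c:2]([nH]c3)=[O:9])=O)c2)-c2cnccc2)=O)cc(cc(c1)Cl)OCc1c(Cl)scc1.C[OH:3]>>c1(cc(cn(-c2cnccc2)c1=O)-c1c(=O)[n:8][c:2]([nH]c1)[OH:9])-c1cc(cc(c1)OCc1ccsc1Cl)Cl.C[OH:3]`. In kind, the step is a proton shift from a nitrogen to the oxygen of the carbonyl group beside it, with methanol carrying the proton.

Which bonds have to change? In the reactants N8 bears H8 and O3 bears H3; in the products O9 bears the former H3 and O3 bears the former H8. So N8-H8 and H3-O3 break, while O9-H3 and H8-O3 form.

What stands on and beside the reacting atoms? O9 is the carbonyl oxygen on C2, and C2 lies between N8 and a second ring nitrogen that carries its own hydrogen. The other neighbour of N8 is a second carbonyl carbon. The ring with these two carbonyl groups has six atoms, two of them nitrogen. Methanol brings O3, which carries a methyl group and H3.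

How long are the two bonds that break, on the reactant side? The computed structure has an N8-H8 separation of 1.02 Å in the path's first minimum and H3-O3 measuring 0.97 Å in the path's first minimum.

And where does each hydrogen stand between its two heavy atoms at the transition state? Around H8 stand N8-H8 measuring 1.47 Å at the transition state and H8-O3 measuring 1.09 Å at the saddle point. Around H3 stand H3-O3 measuring 1.13 Å at the saddle point and O9-H3 measuring 1.32 Å at the saddle. The products have O9-H3 at 1.00 Å at the end of the path and H8-O3 measuring 0.98 Å at the path's end.

GFN2-xTB provided the bond orders, of Wiberg's kind. What are the orders of the four bonds at the saddle point? For H8 the calculation finds N8-H8 with a bond order of 0.23 at the saddle point and H8-O3 with a bond order of 0.62. For H3 it finds H3-O3 with a bond order of 0.53 and O9-H3 with a bond order of 0.30.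

And the two bonds at C2 that neither form nor break? C2 carries C2-N8 with a bond order of 1.35 and O9-C2 with a bond order of 1.36.

What is the barrier? Barriers count from the complex of both partners, in gas-phase electronic energy. Both geometries and energies rest on OrbMol v2, which is a neural network potential. The potential mimics ωB97M-V with def2-TZVPD. A small network taught on like steps at the potential's target DFT level adjusted the electronic energies and left the geometries unchanged. The step has a 19.7 kcal/mol barrier. One arrangement and conformer of the partners was followed, and a lower one is not ruled out.

Where do the products lie? The step comes with a reaction energy of 12.1 kcal/mol between the path's two minima, the products lying together as one complex. Zero-point energy is missing from the electronic energies, and a hydrogen moves in this step.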